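On seeing `[CH2:3]=[O+:7][O-:6].CC(C)O[CH:5]=[CH2:2]>>CC(C)O[C@H:5]1[CH2:3][O:7][O:6][CH2:2]1` the forecaster thought of a bent three-atom dipole closing onto the double bond of an enol ether. The step drawn here, read from left to right, is a 1,3-dipolar cycloaddition of a carbonyl oxide to an alkene. Partner A is `[CH2:3]=[O+:7][O-:6]`, which bears C3, O6 and O7, and partner B is `[CH2:2]=[CH:5]OC(C)C`, which bears C2 and C5. In partner A, O7 stands in the middle and carries the formal positive charge, while O6 carries the formal negative charge. In partner B, the isopropoxy group stands on C5, and C2 is the terminal methylene end. As drawn, C3-C5 and O6-C2 form, and the product holds a five-membered ring made of C2, C3, C5, O6 and O7. C3-O7 drops to a single bond, and C5-C2 drops to a single bond. The drawn pairing joins the dipole carbon C3 to the alkoxy-bearing C5 and joins O6 to C2.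

The forecaster judged this pairing electronically mismatched and expected it to raise the barrier. The forecaster judged carbonyl oxides extremely reactive dipoles and expected even this pairing to cost only a small enthalpic barrier. The free-energy cost was thought to come mainly from bringing two molecules together and freezing rotations. The forecaster argued that the closure should be strongly exergonic because two pi bonds would be traded for two sigma bonds. That exchange should give an early transition state with both forming bonds still long. The forecaster expected the carbon-oxygen bond to be slightly shorter than the carbon-carbon bond because oxygen should approach more closely at comparable bond order.

The path has a single stage. The transition state located has the endo shape and carries a single imaginary frequency of 311i cm-1. C3-C5 makes up 61% of the stretching of the two forming bonds in the imaginary mode, while O6-C2 makes up 39% of the stretching of the two forming bonds in the imaginary mode. The optimised structure has C3-C5 at 2.26 Å at the transition state. The forecast of 2.30 Å for C3-C5 came out 0.04 Å too long, which counts as a hit. The carbon-oxygen contact at that point comes out as O6-C2 at 2.35 Å. The forecast of 2.15 Å for O6-C2 came out 0.20 Å too short. For comparison, the ring as closed has C3-C5 at 1.53 Å at the product end of the path and O6-C2 at 1.43 Å.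

The energetics need a convention: barriers are counted from the separated molecules; unless something else is named they are given in free energy (low modes after Grimme, 1 M), in the gas phase, at ωB97M-V/def2-TZVP//B3LYP-D3(BJ)/def2-SVP. The cost of reshaping the two molecules comes first, and here the electronic distortion energy of partner A at B3LYP-D3(BJ)/def2-SVP in the gas phase, 6.8 kcal/mol, is larger than that of partner B, 3.4 kcal/mol. Set against this distortion stands an electronic interaction energy of -13.5 kcal/mol between the two distorted partners at the transition state at B3LYP-D3(BJ)/def2-SVP in the gas phase. For the height of the step, the calculation gives a 13.0 kcal/mol barrier in free energy (low modes after Grimme, 1 M) above the separated molecules at ωB97M-V/def2-TZVP//B3LYP-D3(BJ)/def2-SVP in the gas phase. The blind forecast of 13.0 kcal/mol for the barrier in free energy (low modes after Grimme, 1 M) above the separated molecules at ωB97M-V/def2-TZVP//B3LYP-D3(BJ)/def2-SVP in the gas phase came out exactly right, which counts as a hit. The step as a whole comes with a reaction energy in free energy (low modes after Grimme, 1 M) between the separate, relaxed molecules of the two sides at ωB97M-V/def2-TZVP//B3LYP-D3(BJ)/def2-SVP in the gas phase that comes to -50.4 kcal/mol.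

Turning to the electrons, the charges are IAO charges and the bond orders are of Wiberg's kind, in the IAO basis, at B3LYP-D3(BJ)/def2-SVP. The methylene end of partner B has C2 with a charge of -0.41 e at the reactant end of the path and C2 with a charge of -0.28 e at the transition state. Its neighbour in the double bond has C5 with a charge of 0.09 e at the reactant end of the path and C5 with a charge of 0.05 e at the transition state. The terminal oxygen of partner A has O6 with a charge of -0.45 e at the reactant end of the path and O6 with a charge of -0.41 e at the transition state. The two bonds drawn double in the reactants come in with a bond order of 1.35 for C3-O7 and a bond order of 1.56 for C5-C2. The forming bonds show a bond order of 0.28 for C3-C5 and a bond order of 0.23 for O6-C2. How far has the bonding come at the saddle point? C3-C5 stands at 28% of its change in bond order, and O6-C2 stands at 23% of its change in bond order. The two forming bonds have made 26% of their change in bond order on average. The blind forecast that the transition state would be early holds: this is an early transition state.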